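Question: how does the transfer of two hydrogen atoms from `NN` to `O=C(O)O` run along its path, where does the transition state lie, and how high is the barrier?

Start with the structures as drawn. In `O[C:7](O)=[O:9]` the carbon C7 carries two hydroxyl groups and a double bond to O9. In `[NH2:1][NH2:3]` the two nitrogen atoms N1 and N3 are joined by a single bond, and each carries two hydrogen atoms; H1 sits on N1 and H3 sits on N3. The products are `O[CH:7](O)[OH:9]`, a carbon with three hydroxyl groups and one hydrogen, and `[H]/[N:1]=[N:3]\[H]`. Reading one side against the other gives the list of changes. C7-H3 forms and O9-H1 forms. N3-H3 breaks and N1-H1 breaks. N3-N1 rises to a double bond, and C7-O9 drops to a single bond. The six reacting atoms N1, H1, O9, C7, H3 and N3 close a ring of six atoms at the transition state.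

What would one expect from these structures alone? The forecaster reasoned that the two hydroxyl groups on C7 stabilise the carbonyl group, so that giving it up should cost a lot. It thought that the new double bond between the nitrogen atoms would not pay this back. The forecaster concluded that the step should be uphill, and it expected a late transition state for that reason. The barrier was expected to lie above what is usual for double hydrogen transfers. On the sequence, the forecaster pictured H1 as a proton passing between two electronegative atoms, and it expected this motion to run ahead. H3 was thought to move like a hydride that would have to wait until O9 carries its proton, so that N1-H1 should change before C7-H3. The forecaster expected no hidden intermediate, and it guessed that the two motions would overlap in one stage.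

Now the calculation. Two conventions come in front: what follows is electronic energy at B3LYP-D3(BJ)/def2-SVP in the gas phase wherever nothing else is named, with each barrier counted from the complex of the two partners, and bond orders are Wiberg bond orders in the IAO basis.

Look at the four bonds to H1 and H3 on the reactant side of the summit: at 27% of the stretch of the path in which the bonds change the electronic energy at B3LYP-D3(BJ)/def2-SVP in the gas phase is 56.3 kcal/mol above the complex of the two partners, with C7-H3 at 1.59 Å (bond order 0.17), O9-H1 at 1.48 Å (0.15), N3-H3 at 1.11 Å (0.76), N1-H1 at 1.04 Å (0.76).

Where is the summit? In the calculation, the transition state lies at 47% of the stretch of the path in which the bonds change. Concerning its place, the blind forecast that the transition state would be late does not hold: judged by how far the bond changes have come, the transition state is central.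

The height of that summit comes out as a 73.0 kcal/mol barrier in electronic energy above the complex of the two partners at B3LYP-D3(BJ)/def2-SVP in the gas phase. A single-point energy on the same geometry yields a 79.6 kcal/mol barrier in electronic energy above the complex of the two partners at ωB97M-V/def2-TZVP//B3LYP-D3(BJ)/def2-SVP in the gas phase. The blind forecast of 41.0 kcal/mol for the barrier in electronic energy above the complex of the two partners at B3LYP-D3(BJ)/def2-SVP in the gas phase was 32.0 kcal/mol too low.

Beyond the summit the same four bonds are the thing to watch, now on the product side: at 74% of the stretch of the path in which the bonds change the electronic energy at B3LYP-D3(BJ)/def2-SVP in the gas phase is 64.2 kcal/mol above the complex of the two partners, with C7-H3 at 1.12 Å (bond order 0.80), O9-H1 at 0.99 Å (0.71), N3-H3 at 1.64 Å (0.12), N1-H1 at 1.59 Å (0.16).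

Do the two bonds from nitrogen to hydrogen go one by one? The computed path answers that along the path N3-H3 and N1-H1 change together. As to the sequence of proton and hydride, the blind forecast that N1-H1 would change before C7-H3 along the path stays open: the calculation does not settle it. On the number of stages, the forecast that the path would run in one stage holds: along the path the bonds change in one stage.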